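At the reactant end of the path every bond still stands as drawn on the left of `c1cc(-[c:9]2nc[cH:6][n:5][n:7]2)co1.Clc1ccc([C:3]#[CH:2])cc1>>Clc1ccc(-[c:3]2[cH:6]cn[c:9](-c3ccoc3)[cH:2]2)cc1.[N:7]#[N:5]`. The first reactant contains a six-membered ring with three nitrogen atoms, and this ring carries a furan ring as a substituent. C9 bears the furan ring and is bonded to N7, N7 is bonded to N5, and N5 is bonded to C6, which bears a hydrogen. C9 and C6 are linked on one side through N7 and N5, and on the other through the remaining ring nitrogen and a ring carbon. The second reactant is a terminal alkyne: C3 and C2 are joined by the triple bond, C3 bears the chlorophenyl group and C2 a hydrogen. The step drawn here, read from left to right, is a Diels-Alder reaction of a triazine or pyridazine with an alkyne in which dinitrogen leaves in the same kinetic step. From the saddle point the path followed at this level leads down to the aromatic ring and dinitrogen and passes the bicyclic adduct's geometry without stopping at a minimum.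

Two new bonds must form, C6-C3 and C9-C2, and two must break, C6-N5 and N7-C9. On the right of the drawing N5 and N7 stand as dinitrogen, and C3 and C2 are atoms of a new ring with one nitrogen atom. Throughout, by bond order is meant the Wiberg bond order in the IAO basis, by charge the IAO charge. Likewise, the level here is B3LYP-D3(BJ)/def2-SVP in the gas phase and the kind of energy electronic energy, save where another is named; a barrier is measured from the complex of the two partners.

Where on the path does the transition state lie? The transition state is reached at 17% of the stretch of the path in which the bonds change. The atoms to watch there are C6 and C9, each of which carries one forming bond and one breaking bond. The point at 17% of the stretch of the path in which the bonds change has an electronic energy at B3LYP-D3(BJ)/def2-SVP in the gas phase of 29.2 kcal/mol above the complex of the two partners, with 2.17 Å for C6-C3 (bond order 0.35), 2.09 Å for C9-C2 (0.39), 1.38 Å for C6-N5 (1.25), 1.40 Å for N7-C9 (1.17). The climb of the step comes out as a barrier of 29.2 kcal/mol at B3LYP-D3(BJ)/def2-SVP in the gas phase, in electronic energy, above the complex of the two partners, beside a barrier of 29.6 kcal/mol at ωB97M-V/def2-TZVP//B3LYP-D3(BJ)/def2-SVP in the gas phase, in electronic energy, above the complex of the two partners. Is the transition state early or late? Early or late is judged here by the bond orders: on average the four forming and breaking bonds have come 21% of their way at the transition state (early under 40%, late over 60%), which makes it early; the place on the way, in per cent of the stretch, is a second measure.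

Do C9-C2 and C6-C3 change together or one after the other? Along the path C9-C2 and C6-C3 change together. And how do the breaking bonds stand against the forming bonds? Along the path C6-N5 lags behind C6-C3, and along the path C9-C2 changes before N7-C9. Where on the stretch do the bonds at C6 make their change? C6-C3 has made half of its change by 30% of the stretch of the path in which the bonds change, and C6-N5 has made half of its change by 67% of that stretch. And the bonds at C9? C9-C2 has made half of its change by 28% of that stretch, and N7-C9 has made half of its change by 66% of that stretch. The path runs in two stages through a single transition state, with no minimum between them.

The pair to look at now is C6-N5 and N7-C9. The point at 98% of the stretch of the path in which the bonds change has an electronic energy at B3LYP-D3(BJ)/def2-SVP in the gas phase of 52.3 kcal/mol below the complex of the two partners, with 1.41 Å for C6-C3 (bond order 1.32), 1.42 Å for C9-C2 (1.30), 2.28 Å for C6-N5 (0.10), 2.28 Å for N7-C9 (0.09). The path goes on beyond the point at 98% of that stretch: the energy there is still 40.1 kcal/mol above the minimum at the product end of the path. The calculation gives a reaction energy of -92.4 kcal/mol at B3LYP-D3(BJ)/def2-SVP in the gas phase, in electronic energy, between the minima at the two ends of the path.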